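`C[CH:6](C[CH:8]=[CH2:4])[CH:1](N)[NH2:9]`

Start with C1: it carries an amino group, the nitrogen N9 with its hydrogen H9, and the carbon C6, so two nitrogens sit on one carbon. C6 bears a methyl group and a methylene that leads on to C8. C8 is the inner carbon of a terminal alkene whose outer end is C4. No atom carries a formal charge on either side of the reaction as drawn: `C[CH:6](C[CH:8]=[CH2:4])[CH:1](N)[NH2:9]>>C[CH:6]1C[CH:8]1[CH3:4].[H]/[N:9]=[CH:1]\N`.

Set the two sides against each other and the list of changes can be read off. The bonds C4-H9 and C8-C6 form, while H9-N9 and C6-C1 break. C1-N9 rises to a double bond and C8-C4 drops to a single bond. The products are `C[CH:6]1C[CH:8]1[CH3:4]`, which holds a three-membered ring, and `[H]/[N:9]=[CH:1]\N`. The methylene keeps both its bonds and becomes the third atom of that ring. The ring then carries two methyl groups, one on C6 and one on C8, and the second of these is the former alkene end C4, now holding the former H9. The amino group that does not react stays on C1, beside the new double bond. At the transition state the reacting atoms form a ring of six atoms: H9, N9, C1, C6, C8 and C4.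

What would one expect from these structures alone? The forecaster reasoned that the transfer of H9 from N9 to C4 and the loosening of C6-C1 should come first. It expected C8-C6 to form only beyond the transition state, when the ring would snap shut. Bond breaking was expected to outrun ring formation, so the transition state should sit late. The forecaster pictured two stages through a single saddle: transfer and fragmentation, then ring closure. The forecaster argued that the three-membered ring in the product should make the barrier high.

Now the path, from the reactant end onward. Energies are given in electronic energy at B3LYP-D3(BJ)/def2-SVP in the gas phase, unless something else is named, and a barrier is counted from the minimum at the reactant end of the path, and bond orders are Wiberg bond orders in the IAO basis.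

Two atoms change partners in this step: H9 passes from N9 to C4, and C6 passes from C1 to C8. How do those four contacts stand on the climb? At 51% of the stretch of the path in which the bonds change the electronic energy at B3LYP-D3(BJ)/def2-SVP in the gas phase is 61.6 kcal/mol above the minimum at the reactant end of the path, with C4-H9 at 1.73 Å (bond order 0.13), C8-C6 at 2.11 Å (0.24), H9-N9 at 1.07 Å (0.76), C6-C1 at 2.45 Å (0.43).

Where does the top of the climb lie? The transition state lies at 62% of the stretch of the path in which the bonds change. The saddle point carries a barrier of 66.0 kcal/mol in electronic energy above the minimum at the reactant end of the path at B3LYP-D3(BJ)/def2-SVP in the gas phase. Beside it stands a barrier of 77.4 kcal/mol in electronic energy above the minimum at the reactant end of the path at ωB97M-V/def2-TZVP//B3LYP-D3(BJ)/def2-SVP in the gas phase. As for the height, the blind forecast of 50.0 kcal/mol for the barrier in electronic energy above the minimum at the reactant end of the path at B3LYP-D3(BJ)/def2-SVP in the gas phase came out 16.0 kcal/mol too low.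

Do the four bonds change together or one after the other? Take the carbon-carbon bond that breaks. C6-C1 is half changed at 47% of the stretch of the path in which the bonds change. For the remaining three, C8-C6 is half changed at 63% of that stretch, H9-N9 is half changed at 65% of that stretch and C4-H9 is half changed at 66% of that stretch. On the sequence of the two forming bonds, the blind forecast that C4-H9 would change before C8-C6 along the path stays open: the calculation does not settle it. The forecast that the path would run in two stages does not hold: the path has a single stage.

How do the bonds compare at the saddle point itself? At the transition state, C6-C1 is further along than C8-C6, and C8-C6 is further along than C4-H9 at the transition state. At the transition state, H9-N9 is less advanced than C6-C1. The blind forecast that the transition state would be late does not hold: judged by how far the bond changes have come, the transition state is central.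

What is left of H9-N9 and C6-C1 at the close of the stretch, and what has become of C4-H9 and C8-C6? At 100% of the stretch of the path in which the bonds change the electronic energy at B3LYP-D3(BJ)/def2-SVP in the gas phase is 25.0 kcal/mol above the minimum at the reactant end of the path, with C4-H9 at 1.10 Å (bond order 0.88), C8-C6 at 1.63 Å (0.92), H9-N9 at 1.80 Å (0.07), C6-C1 at 2.70 Å (0.02). At 100% of that stretch the path is not yet at its end: the energy there lies 20.4 kcal/mol above the minimum at the product end of the path. The calculation gives a reaction energy of 4.6 kcal/mol in electronic energy between the minima at the two ends of the path at B3LYP-D3(BJ)/def2-SVP in the gas phase.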